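`O=[C:8]1[C@H:3]2[CH:4]=[C:7](F)[C@@H:9]([O:11]1)[CH:5]=[CH:6]2`

I look at the atoms that must react. C3 carries the carbonyl carbon C8 and one hydrogen. C9 carries the ring oxygen O11 and one hydrogen. C8 and O11 are bonded to each other, so they form a two-atom bridge between C3 and C9. The bridge spans a six-membered carbon ring with two double bonds, C4-C7 and C5-C6. The fluorine sits on C7, and C7 is bonded directly to C9. The ring neighbours of C3 are C4 and C6, and each of those bears a hydrogen.

I write the step as drawn: `O=[C:8]1[C@H:3]2[CH:4]=[C:7](F)[C@@H:9]([O:11]1)[CH:5]=[CH:6]2>>O=[C:8]=[O:11].F[c:7]1[cH:4][cH:3][cH:6][cH:5][cH:9]1`. C3-C8 breaks. C9-O11 breaks. O11-C8 rises to a double bond, so C8 leaves with both its oxygens as carbon dioxide. The six-membered ring remains as fluorobenzene, its fluorine still on C7.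

As drawn, from left to right, this step is a retro-Diels-Alder loss of carbon dioxide from the bicyclic adduct of a 2-pyrone and an alkyne.

The forecaster reasoned that the new benzene ring and the two strong double bonds of carbon dioxide should both favour the products. It expected a strongly downhill reaction. The forecaster reasoned that the growing ring and the forming double bonds of the leaving carbon dioxide would lower the barrier.

Now I need numbers. Barriers are counted from the reactant at its lowest located minimum; unless something else is named they are given in electronic energy, in the gas phase, at ωB97M-V/def2-TZVP//B3LYP-D3(BJ)/def2-SVP. How high is the saddle point? The calculation gives a barrier of 19.8 kcal/mol in electronic energy above the reactant at its lowest located minimum at ωB97M-V/def2-TZVP//B3LYP-D3(BJ)/def2-SVP in the gas phase. The blind forecast of 30.0 kcal/mol for the barrier in electronic energy above the reactant at its lowest located minimum at ωB97M-V/def2-TZVP//B3LYP-D3(BJ)/def2-SVP in the gas phase was 10.2 kcal/mol too high.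

Next I keep the geometries and change the level. The barrier in electronic energy above the reactant at its lowest located minimum in the gas phase, always with the saddle point and the minima on both sides as optimised at B3LYP-D3(BJ)/def2-SVP, comes to 15.0 kcal/mol at B3LYP-D3(BJ)/def2-SVP, 14.2 kcal/mol at B3LYP-D3(BJ)/6-31G(d), 13.1 kcal/mol at B3LYP-D3(BJ)/def2-TZVP, 20.0 kcal/mol at M06-2X/6-311+G(d,p) and 19.8 kcal/mol at ωB97M-V/def2-TZVP. I measure each shift against the level of the geometries, one at a time. First, going from B3LYP-D3(BJ)/def2-SVP to B3LYP-D3(BJ)/6-31G(d)//B3LYP-D3(BJ)/def2-SVP, in electronic energy in the gas phase, moves the barrier, counted from the reactant at its lowest located minimum, by 0.8 kcal/mol, which counts as about the same. Then, going from B3LYP-D3(BJ)/def2-SVP to B3LYP-D3(BJ)/def2-TZVP//B3LYP-D3(BJ)/def2-SVP, in electronic energy in the gas phase, lowers the barrier, counted from the reactant at its lowest located minimum, by 1.9 kcal/mol. Last, going from B3LYP-D3(BJ)/def2-SVP to M06-2X/6-311+G(d,p)//B3LYP-D3(BJ)/def2-SVP, in electronic energy in the gas phase, raises the barrier, counted from the reactant at its lowest located minimum, by 5.0 kcal/mol.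

Where does the step lead? The step shows a -51.2 kcal/mol reaction energy in electronic energy between the minima at the two ends of the path at ωB97M-V/def2-TZVP//B3LYP-D3(BJ)/def2-SVP in the gas phase. I also note a -56.5 kcal/mol reaction energy in electronic energy between the minima at the two ends of the path at B3LYP-D3(BJ)/def2-SVP in the gas phase. Next comes a -48.6 kcal/mol reaction energy in electronic energy between the separate, relaxed molecules of the two sides at ωB97M-V/def2-TZVP//B3LYP-D3(BJ)/def2-SVP in the gas phase. On the energy of the whole step, the blind forecast of -60.0 kcal/mol for the reaction energy in electronic energy between the separate, relaxed molecules of the two sides at ωB97M-V/def2-TZVP//B3LYP-D3(BJ)/def2-SVP in the gas phase was 11.4 kcal/mol too low.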